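Question: how high is the barrier for the ring-forming addition of `[O:3]=[CH:2]c1cccs1` to `[CH2:1]=[CH:5][C:4](=[CH2:9])C#N`, and what does each level of theory make of it?

Two bonds have to be made, C9-C2 and C1-O3, and none has to be broken outright. C9-C2 forms between a methylene end of the four-carbon unit and the aldehyde carbon. C1-O3 forms between the other methylene end and the aldehyde oxygen. Inside the four-carbon unit, C9-C4 drops to a single bond and C5-C1 drops to a single bond, while C4-C5 rises to a double bond. In the aldehyde, C2-O3 drops to a single bond. C4 carries the cyano group and C2 carries the thiophene ring, and both groups stay as they are. With labels the whole change is `N#C[C:4]([CH:5]=[CH2:1])=[CH2:9].c1csc([CH:2]=[O:3])c1>>N#C[C:4]1=[CH:5][CH2:1][O:3][C@@H:2](c2cccs2)[CH2:9]1`. The product `N#CC1=CCO[C@@H](c2cccs2)C1` holds a ring of five carbons and one oxygen.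

At the saddle point the reacting atoms C1, C5, C4, C9, C2 and O3 form a ring of six atoms, and the approach is endo. The saddle point and the minima on both sides were optimised at one level only, and each further level is a single point on those structures.

What is open is this: how high does the saddle point lie above the two molecules, and by how much does that height differ when the basis set is exchanged, and then when another method is used as well?

A convention comes before any energy: the level is B3LYP-D3(BJ)/def2-SVP in the gas phase and the energies are given in electronic energy, unless something else is named; a barrier is counted from the separated molecules. For this saddle point, the barrier in electronic energy above the separated molecules in the gas phase, always with the saddle point and the minima on both sides as optimised at B3LYP-D3(BJ)/def2-SVP, comes to 20.9 kcal/mol at B3LYP-D3(BJ)/def2-SVP, 25.3 kcal/mol at B3LYP-D3(BJ)/def2-TZVP and 26.9 kcal/mol at ωB97M-V/def2-TZVP. Keeping the method and exchanging the basis set comes next: set against B3LYP-D3(BJ)/def2-SVP, B3LYP-D3(BJ)/def2-TZVP//B3LYP-D3(BJ)/def2-SVP raises the barrier, counted from the separated molecules, by 4.4 kcal/mol, both in electronic energy in the gas phase. For the remaining level, set against B3LYP-D3(BJ)/def2-SVP, ωB97M-V/def2-TZVP//B3LYP-D3(BJ)/def2-SVP raises the barrier, counted from the separated molecules, by 6.0 kcal/mol, both in electronic energy in the gas phase.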